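`c1coc([CH:10]=[CH2:3])n1.O=[N+]([O-])c1ccc([C:6](=[O:9])[O:8][OH:7])cc1`

Let us start with what stands on the atoms that react. In the first molecule, C10 carries a five-membered ring with one oxygen and one nitrogen, joined through the ring carbon between those two, and C3 is a methylene end. In the second molecule, O7 carries H7 and is joined to O8, and O8 is joined to C6. C6 also carries O9 as a carbonyl oxygen, along with a benzene ring that has a nitro group at the opposite ring position.

Written out, the step is `c1coc([CH:10]=[CH2:3])n1.O=[N+]([O-])c1ccc([C:6](=[O:9])[O:8][OH:7])cc1>>c1coc([C@@H:10]2[CH2:3][O:7]2)n1.O=[N+]([O-])c1ccc([C:6]([OH:9])=[O:8])cc1`. The step drawn here, read from left to right, is an epoxidation of an alkene by a peracid (the Prilezhaev reaction).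

Let us read across the arrow. C3-O7 forms and C10-O7 forms, so O7 closes a three-membered ring with C3 and C10. C3-C10 drops to a single bond. O7-O8 breaks and O7-H7 breaks, while H7-O9 forms. O8-C6 rises to a double bond and C6-O9 drops to a single bond.

How high is the saddle point for this change, and how far does that number differ from level to level? What reaction energy does each level give? Our geometries come from one level: the saddle point and the minima on both sides are optimised at B3LYP-D3(BJ)/def2-SVP in the gas phase, and every other level is a single point on those geometries. Unless something else is named, barriers are counted from the separated molecules and given in electronic energy, in the gas phase, at B3LYP-D3(BJ)/def2-SVP.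

We begin with a change of basis set, where going from B3LYP-D3(BJ)/def2-SVP to B3LYP-D3(BJ)/6-31G(d)//B3LYP-D3(BJ)/def2-SVP, in electronic energy in the gas phase, lowers the barrier, counted from the separated molecules, by 2.1 kcal/mol. We then change the functional on that basis set, and going from B3LYP-D3(BJ)/def2-SVP to M06-2X/6-31G(d)//B3LYP-D3(BJ)/def2-SVP, in electronic energy in the gas phase, raises the barrier, counted from the separated molecules, by 13.1 kcal/mol. A third functional, on the basis set of the geometry's own level, is next, and going from B3LYP-D3(BJ)/def2-SVP to PBE0-D3(BJ)/def2-SVP//B3LYP-D3(BJ)/def2-SVP, in electronic energy in the gas phase, raises the barrier, counted from the separated molecules, by 3.6 kcal/mol. With that functional on a new basis set, going from B3LYP-D3(BJ)/def2-SVP to PBE0-D3(BJ)/def2-TZVP//B3LYP-D3(BJ)/def2-SVP, in electronic energy in the gas phase, raises the barrier, counted from the separated molecules, by 4.7 kcal/mol. A fourth functional on its own basis set ends the series, and going from B3LYP-D3(BJ)/def2-SVP to ωB97X-D/6-311+G(d,p)//B3LYP-D3(BJ)/def2-SVP, in electronic energy in the gas phase, raises the barrier, counted from the separated molecules, by 9.0 kcal/mol.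

And the barriers themselves? In the calculation, on the geometries optimised at B3LYP-D3(BJ)/def2-SVP, the saddle point's and those of the minima on both sides, the barrier in electronic energy above the separated molecules in the gas phase comes to 11.6 kcal/mol at B3LYP-D3(BJ)/def2-SVP, 9.5 kcal/mol at B3LYP-D3(BJ)/6-31G(d), 24.7 kcal/mol at M06-2X/6-31G(d), 15.2 kcal/mol at PBE0-D3(BJ)/def2-SVP, 16.3 kcal/mol at PBE0-D3(BJ)/def2-TZVP and 20.6 kcal/mol at ωB97X-D/6-311+G(d,p).

Now the reaction energies, in the same order of levels. We start with a -43.6 kcal/mol reaction energy between the separate, relaxed molecules of the two sides, in electronic energy at B3LYP-D3(BJ)/def2-SVP in the gas phase. Next stands a -42.0 kcal/mol reaction energy between the separate, relaxed molecules of the two sides, in electronic energy at B3LYP-D3(BJ)/6-31G(d)//B3LYP-D3(BJ)/def2-SVP in the gas phase. The second functional gives a -50.2 kcal/mol reaction energy between the separate, relaxed molecules of the two sides, in electronic energy at M06-2X/6-31G(d)//B3LYP-D3(BJ)/def2-SVP in the gas phase. The third gives a -49.0 kcal/mol reaction energy between the separate, relaxed molecules of the two sides, in electronic energy at PBE0-D3(BJ)/def2-SVP//B3LYP-D3(BJ)/def2-SVP in the gas phase. On its new basis set we have a -46.6 kcal/mol reaction energy between the separate, relaxed molecules of the two sides, in electronic energy at PBE0-D3(BJ)/def2-TZVP//B3LYP-D3(BJ)/def2-SVP in the gas phase. The series ends with a -48.6 kcal/mol reaction energy between the separate, relaxed molecules of the two sides, in electronic energy at ωB97X-D/6-311+G(d,p)//B3LYP-D3(BJ)/def2-SVP in the gas phase.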